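`F[C:3][Cl:1].Clc1ccccc1[SiH3:5]`

C3 carries one fluorine and one chlorine and has no third group. Si5 carries H5, two other hydrogens and a benzene ring, and the ring holds a chlorine on the carbon next to the one bound to Si5. I write the step out: `F[C:3][Cl:1].Clc1ccccc1[SiH3:5]>>F[C@@H:3]([Cl:1])[SiH2:5]c1ccccc1Cl`. As drawn, from left to right, this step is an insertion of a singlet carbene into the Si-H bond of a hydrosilane. Reading the two sides, I see C3-Si5 form, C3-H5 form and Si5-H5 break. How high is the saddle point of this step? What do I mean by its barrier? How far does the figure move when I change the kind of energy? And when I change the level, or the medium? I take these in order.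

Here the level is ωB97M-V/def2-TZVP//B3LYP-D3(BJ)/def2-SVP in the gas phase, energies are told in electronic energy and a barrier is measured from the separated molecules, save where something else is named. I begin with the bare number. The calculation gives a 12.1 kcal/mol barrier in electronic energy above the separated molecules at ωB97M-V/def2-TZVP//B3LYP-D3(BJ)/def2-SVP in the gas phase. Now I walk through the kinds of energy. Zero-point energy comes in next, and the saddle point stands at a 13.0 kcal/mol barrier in electronic energy with zero-point energy above the separated molecules at ωB97M-V/def2-TZVP//B3LYP-D3(BJ)/def2-SVP in the gas phase. The enthalpy of activation is the difference in enthalpy between the saddle point and the separated molecules. For this step I arrive at a 12.9 kcal/mol barrier in enthalpy above the separated molecules at ωB97M-V/def2-TZVP//B3LYP-D3(BJ)/def2-SVP in the gas phase. Now I go to free energy, and I keep the vibrations harmonic. That yields a 24.0 kcal/mol barrier in free energy (harmonic, 1 atm) above the separated molecules at ωB97M-V/def2-TZVP//B3LYP-D3(BJ)/def2-SVP in the gas phase. I change the treatment of the low modes, and I reach a 25.3 kcal/mol barrier in free energy (low modes after Grimme, 1 atm) above the separated molecules at ωB97M-V/def2-TZVP//B3LYP-D3(BJ)/def2-SVP in the gas phase. The standard state is the last thing to change. For the harmonic case I land on a 22.1 kcal/mol barrier in free energy (harmonic, 1 M) above the separated molecules at ωB97M-V/def2-TZVP//B3LYP-D3(BJ)/def2-SVP in the gas phase. For the low-mode case I land on a 23.4 kcal/mol barrier in free energy (low modes after Grimme, 1 M) above the separated molecules at ωB97M-V/def2-TZVP//B3LYP-D3(BJ)/def2-SVP in the gas phase.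

Now I freeze the geometries: saddle point and minima stay put, and only the energy method changes. In the calculation, the barrier in electronic energy above the separated molecules in the gas phase, always with the saddle point and the minima on both sides as optimised at B3LYP-D3(BJ)/def2-SVP, comes to 6.0 kcal/mol at B3LYP-D3(BJ)/def2-SVP, 14.8 kcal/mol at B3LYP/6-31G(d), 9.6 kcal/mol at M06-2X/def2-TZVP, 10.9 kcal/mol at ωB97X-D/def2-SVP and 12.1 kcal/mol at ωB97M-V/def2-TZVP. I set each one against the level of the geometry itself, one at a time. With B3LYP-D3(BJ)/def2-SVP as the reference, B3LYP/6-31G(d)//B3LYP-D3(BJ)/def2-SVP gives a barrier, counted from the separated molecules, that is 8.8 kcal/mol higher, in electronic energy in the gas phase. Next, with B3LYP-D3(BJ)/def2-SVP as the reference, M06-2X/def2-TZVP//B3LYP-D3(BJ)/def2-SVP gives a barrier, counted from the separated molecules, that is 3.6 kcal/mol higher, in electronic energy in the gas phase. Then, with B3LYP-D3(BJ)/def2-SVP as the reference, ωB97X-D/def2-SVP//B3LYP-D3(BJ)/def2-SVP gives a barrier, counted from the separated molecules, that is 4.9 kcal/mol higher, in electronic energy in the gas phase.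

Last comes the surrounding medium, and I try four settings. For the first, going from the gas phase to a conductor-like polarizable continuum model of acetonitrile at B3LYP-D3(BJ)/def2-SVP, in electronic energy, moves the barrier, counted from the separated molecules, by 0.9 kcal/mol: the two values count as about the same. For the second, going from the gas phase to the SMD (solvation model based on density) continuum model of acetonitrile at B3LYP-D3(BJ)/def2-SVP, in electronic energy, lowers the barrier, counted from the separated molecules, by 2.4 kcal/mol. For the third, going from the gas phase to a conductor-like polarizable continuum model of toluene at B3LYP-D3(BJ)/def2-SVP, in electronic energy, moves the barrier, counted from the separated molecules, by 0.4 kcal/mol: the two values count as about the same. For the fourth, going from the gas phase to the SMD (solvation model based on density) continuum model of toluene at B3LYP-D3(BJ)/def2-SVP, in electronic energy, lowers the barrier, counted from the separated molecules, by 1.5 kcal/mol.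

I reach the end of the path. The step carries a -64.2 kcal/mol reaction energy in electronic energy between the minima at the two ends of the path at ωB97M-V/def2-TZVP//B3LYP-D3(BJ)/def2-SVP in the gas phase. The calculation also carries a -64.5 kcal/mol reaction energy in electronic energy between the minima at the two ends of the path at B3LYP-D3(BJ)/def2-SVP in the gas phase.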